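`F[C@@H:1]([O:2][CH:3]=[CH2:5])[CH:4]=[CH2:6]`

Start with the bonds, class. C5-C6 forms, and O2-C1 breaks. Around these two, C3-O2 rises to a double bond and C1-C4 rises to a double bond, while C5-C3 drops to a single bond and C4-C6 drops to a single bond. You can read all of this from the labelled reaction `F[C@@H:1]([O:2][CH:3]=[CH2:5])[CH:4]=[CH2:6]>>F/[CH:1]=[CH:4]/[CH2:6][CH2:5][CH:3]=[O:2]`. The reactant `[CH2:5]=[CH:3][O:2][C@H:1](F)[CH:4]=[CH2:6]` carries a vinyl group on O2 and a second vinyl group on C1, the carbon that also bears the fluorine. The product `O=CCC/C=C/F` is an open chain with an aldehyde at one end and a fluorinated double bond at the other.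

What does the saddle point look like? The reacting atoms form a ring of six atoms, in a chair. The saddle point and the minima on both sides were optimised at B3LYP-D3(BJ)/def2-SVP; the other four levels are single points on those structures.

Now you have two questions. How does the barrier differ when you go from the level of the geometries to one of the others? And how high is it at each of them? A convention comes before any energy: unless something else is named, an energy here is an electronic energy at B3LYP-D3(BJ)/def2-SVP in the gas phase, and a barrier is counted from the reactant at its lowest located minimum.

Take the shifts, with the same functional in another basis set at the head of the list. Set against B3LYP-D3(BJ)/def2-SVP, B3LYP-D3(BJ)/6-31G(d)//B3LYP-D3(BJ)/def2-SVP lowers the barrier, counted from the reactant at its lowest located minimum, by 1.6 kcal/mol, both in electronic energy in the gas phase. What about the next functional in that basis set? Set against B3LYP-D3(BJ)/def2-SVP, M06-2X/6-31G(d)//B3LYP-D3(BJ)/def2-SVP raises the barrier, counted from the reactant at its lowest located minimum, by 5.5 kcal/mol, both in electronic energy in the gas phase. Then the third functional, in the basis set of the geometries. Set against B3LYP-D3(BJ)/def2-SVP, PBE0-D3(BJ)/def2-SVP//B3LYP-D3(BJ)/def2-SVP raises the barrier, counted from the reactant at its lowest located minimum, by 2.1 kcal/mol, both in electronic energy in the gas phase. And with the triple-zeta set? Set against B3LYP-D3(BJ)/def2-SVP, PBE0-D3(BJ)/def2-TZVP//B3LYP-D3(BJ)/def2-SVP moves the barrier, counted from the reactant at its lowest located minimum, by 0.7 kcal/mol, which counts as about the same, both in electronic energy in the gas phase.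

With the shifts in your notes, you can write down the heights in that order of levels: keeping the structures of the saddle point and of the minima on both sides as B3LYP-D3(BJ)/def2-SVP gave them, the barrier in electronic energy above the reactant at its lowest located minimum in the gas phase is 30.5 kcal/mol at B3LYP-D3(BJ)/def2-SVP, 28.9 kcal/mol at B3LYP-D3(BJ)/6-31G(d), 36.0 kcal/mol at M06-2X/6-31G(d), 32.6 kcal/mol at PBE0-D3(BJ)/def2-SVP and 31.2 kcal/mol at PBE0-D3(BJ)/def2-TZVP.

What of the energy of the whole step? At the level of the geometries the calculation finds a reaction energy of -13.2 kcal/mol in electronic energy between the separate, relaxed molecules of the two sides at B3LYP-D3(BJ)/def2-SVP in the gas phase. The second level yields a reaction energy of -14.0 kcal/mol in electronic energy between the separate, relaxed molecules of the two sides at B3LYP-D3(BJ)/6-31G(d)//B3LYP-D3(BJ)/def2-SVP in the gas phase. Next comes a reaction energy of -12.1 kcal/mol in electronic energy between the separate, relaxed molecules of the two sides at M06-2X/6-31G(d)//B3LYP-D3(BJ)/def2-SVP in the gas phase. The fourth entry for your notes is a reaction energy of -14.6 kcal/mol in electronic energy between the separate, relaxed molecules of the two sides at PBE0-D3(BJ)/def2-SVP//B3LYP-D3(BJ)/def2-SVP in the gas phase. The list closes with a reaction energy of -13.9 kcal/mol in electronic energy between the separate, relaxed molecules of the two sides at PBE0-D3(BJ)/def2-TZVP//B3LYP-D3(BJ)/def2-SVP in the gas phase.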